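Start with the two molecules as drawn. In `CC(=O)[C:8]#[N+:7][O-:3]` the carbon C8 carries an acetyl group on one side and is triply bonded to N7 on the other; N7 bears a formal positive charge and its neighbour O3 a formal negative one. In `c1csc([CH:1]=[CH2:4])n1` the vinyl group hangs on the thiazole carbon that lies between sulfur and nitrogen. C1 is the vinyl carbon joined to that ring, and C4 is the free methylene end.

The product is `CC(=O)[C:8]1=[N:7][O:3][CH2:4][C@@H:1]1c1nccs1`. Reading it against the starting materials, two bonds form: C8-C1 is a new bond, and O3-C4 is a new bond. The triple bond C8-N7 drops to a double bond, and C1-C4 drops to a single bond. The result is a five-membered heterocycle in which the thiazole stands on C1, next to the carbon that holds the acetyl group, while the methylene carbon C4 is attached to oxygen. C1 becomes a stereocentre. At the saddle point the reacting atoms form a ring of five atoms.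

The saddle point and the minima on both sides were optimised at B3LYP-D3(BJ)/def2-SVP in the gas phase; every other level named below is a single point on those structures. A barrier quoted for a step like this is always a barrier at some level. How high is it here, and how does the number differ when one and the same set of structures is handed to another level?

A word on conventions: energies are given in electronic energy at B3LYP-D3(BJ)/def2-SVP in the gas phase, unless something else is named, and a barrier is counted from the separated molecules.

The shifts come before the barriers, starting with the geometry's own functional in another basis set. There, in electronic energy in the gas phase, the change from B3LYP-D3(BJ)/def2-SVP to B3LYP-D3(BJ)/6-31G(d)//B3LYP-D3(BJ)/def2-SVP lowers the barrier, counted from the separated molecules, by 1.6 kcal/mol. Next in line is the level built on a second functional, where in electronic energy in the gas phase, the change from B3LYP-D3(BJ)/def2-SVP to PBE0-D3(BJ)/def2-TZVP//B3LYP-D3(BJ)/def2-SVP raises the barrier, counted from the separated molecules, by 2.9 kcal/mol. A third functional appears with two basis sets. With the one used for the geometry, in electronic energy in the gas phase, the change from B3LYP-D3(BJ)/def2-SVP to ωB97X-D/def2-SVP//B3LYP-D3(BJ)/def2-SVP raises the barrier, counted from the separated molecules, by 3.6 kcal/mol. With the other basis set, in electronic energy in the gas phase, the change from B3LYP-D3(BJ)/def2-SVP to ωB97X-D/def2-TZVP//B3LYP-D3(BJ)/def2-SVP raises the barrier, counted from the separated molecules, by 7.2 kcal/mol.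

Now the barriers themselves, in the same order of levels: keeping the structures of the saddle point and of the minima on both sides as B3LYP-D3(BJ)/def2-SVP gave them, the barrier in electronic energy above the separated molecules in the gas phase is 6.7 kcal/mol at B3LYP-D3(BJ)/def2-SVP, 5.1 kcal/mol at B3LYP-D3(BJ)/6-31G(d), 9.6 kcal/mol at PBE0-D3(BJ)/def2-TZVP, 10.2 kcal/mol at ωB97X-D/def2-SVP and 13.8 kcal/mol at ωB97X-D/def2-TZVP.

What does closing the heterocycle return in energy? For the geometry's own level the computed result is a reaction energy of -44.1 kcal/mol in electronic energy between the separate, relaxed molecules of the two sides at B3LYP-D3(BJ)/def2-SVP in the gas phase. The single point in the other basis set yields a reaction energy of -47.6 kcal/mol in electronic energy between the separate, relaxed molecules of the two sides at B3LYP-D3(BJ)/6-31G(d)//B3LYP-D3(BJ)/def2-SVP in the gas phase. Then comes a reaction energy of -47.8 kcal/mol in electronic energy between the separate, relaxed molecules of the two sides at PBE0-D3(BJ)/def2-TZVP//B3LYP-D3(BJ)/def2-SVP in the gas phase. The two remaining single points give a reaction energy of -50.8 kcal/mol in electronic energy between the separate, relaxed molecules of the two sides at ωB97X-D/def2-SVP//B3LYP-D3(BJ)/def2-SVP in the gas phase and a reaction energy of -45.9 kcal/mol in electronic energy between the separate, relaxed molecules of the two sides at ωB97X-D/def2-TZVP//B3LYP-D3(BJ)/def2-SVP in the gas phase.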